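Question: for the step `CO[CH:6]=[C:7]=O.C1C[CH:3]=[CH:1]O1>>CO[C@H:6]1[C:7](=O)[C@@H:3]2CCO[C@H:1]12`, how far along its path does the saddle point lie, how does that go with the reaction energy, and does this step go with its class?

Two bonds have to be made, C6-C1 and C7-C3. No bond is broken outright; C6-C7 drops to a single bond, and C3-C1 drops to a single bond. Four carbon atoms take part in these changes, two from each molecule.

The step drawn here, read from left to right, is a [2+2] cycloaddition of a ketene with an alkene to a cyclobutanone.

The ketene partner is `CO[CH:6]=[C:7]=O`, methoxyketene. Its C6 is the end carbon of the ketene unit and bears a methoxy group and one hydrogen atom. Its C7 is the central carbon of that unit, double-bonded to C6 on one side and to the ketene oxygen on the other, and it bears no other group.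

The alkene partner is `[CH:3]1=[CH:1]OCC1`, a dihydrofuran. This molecule is a five-membered ring of four carbon atoms and one oxygen atom, with its one carbon-carbon double bond inside the ring. C1 and C3 are the two alkene carbons, and each bears one hydrogen atom. C1 is bonded directly to the ring oxygen. C3 is bonded to a ring methylene group, one of the two in the ring.

The product is `CO[C@H:6]1[C:7](=O)[C@@H:3]2CCO[C@@H:1]21`. It holds a four-membered ring fused to the five-membered ring, and the two rings share one carbon-carbon bond. That shared bond is C3-C1, and the new ring runs from C6 to C7, on to C3, on to C1 and back to C6. C7 is now a ketone carbon, joined to C6 and C3 and still double-bonded to its oxygen. C6 keeps the methoxy group and its hydrogen atom and is joined to C1, which keeps the ring oxygen. C6, C3 and C1 each carry a drawn stereo mark in the product.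

How far a bond has come means the share that it has made of its change in Wiberg bond order between the path's two ends; energies are electronic, at B3LYP-D3(BJ)/def2-SVP, in the gas phase, counted from the complex of the two partners. The step has a barrier of 8.6 kcal/mol and a reaction energy of -28.0 kcal/mol. At the saddle point C6-C1 measures 2.85 Å (bond order 0.09) and C7-C3 measures 1.99 Å (bond order 0.40). 26%: so far, on the mean, the two forming bonds have come at the saddle point; over 53 steps of the class, computed alike, the median is 41%, and the middle eight tenths run from 26% to 49%: this step lies at the lower edge of that span, within a point of its end. Of these steps the half with a reaction energy of -28.4 kcal/mol or under has its saddle points at a median of 30%, the other half at 47%: in this class the bonds have come less far at the saddle points of the more downhill steps; this step is of the less downhill half. Three classes computed alike, in the order of their median reaction energies, each with that median and with the median of how far the bonds have come at its saddle points: 223 steps of the kind a 1,3-dipolar cycloaddition of a nitrone to an alkyne: -43.3 kcal/mol, 31%; this step's own class, 53 steps: -28.4 kcal/mol, 41%; 34 steps of the kind a [2+2] cycloreversion of a beta-lactam to an alkene and an isocyanate: +13.8 kcal/mol, 66%. Over the steps of this step's class the bond in C6-C1's place is the further along at the saddle point in 0 of every 100, the one in C7-C3's place in 100; in 0 the two are level or no call can be made; in this step C7-C3 is the further along. Eight of ten or more of the steps of this step's class keep within 15 points of its median; allow for as much on a next step of the class; less far the more downhill that next step is.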